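`CC(=O)O/[CH:3]=[CH:5]/[CH:8]=[CH2:9].C[C:7](c1ccco1)=[S:1]>>CC(=O)O[C@@H:3]1[CH:5]=[CH:8][CH2:9][S:1][C@:7]1(C)c1ccco1`

`CO/[CH:3]=[CH:5]/[CH:8]=[CH2:9].C[C:7](c1ccco1)=[S:1]>>CO[C@@H:3]1[CH:5]=[CH:8][CH2:9][S:1][C@:7]1(C)c1ccco1`

Taken from left to right as drawn, each of the two reactions is a hetero-Diels-Alder reaction of a diene with a thiocarbonyl compound.

One group separates the two reactions: the acetoxy member bears an acetoxy group on C3, and the methoxy member bears a methoxy group on that atom. On the left-hand side of each reaction stand two molecules. One is an open-chain diene, with the double bonds C3-C5 and C8-C9 linked by the single bond C5-C8. The other is a thioketone, in which C7 carries a methyl group and a furan ring and is double-bonded to S1. On the right-hand side stands one molecule, whose six-membered ring runs through C3, C5, C8, C9, S1 and C7.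

Two bonds form, C3-C7 and C9-S1; the right-hand side has them and the left-hand side has not. The double bonds of the left-hand side are gone: C3-C5 drops to a single bond, C8-C9 drops to a single bond and C7-S1 drops to a single bond. C5-C8 rises to a double bond.

In both members the changed group is bound through its oxygen atom to C3, at the end of the diene on the left-hand side and as a substituent of the ring on the right-hand side. C3 is itself an atom whose bonds change: it is one end of the new bond C3-C7 and one end of C3-C5. The group thus sits directly on such an atom, on each side of the reaction.

What is compared throughout is the reaction energy at B3LYP-D3(BJ)/def2-SVP in the gas phase; a reaction energy is, for both members, the difference between the separate, relaxed molecules of the two sides, left-hand side subtracted from right-hand side; which member has the lower, that is the more negative, reaction energy is said only for differences above 1.0 kcal/mol; structures are not part of the comparison: reactants and products are those of B3LYP-D3(BJ)/def2-SVP, and so are the harmonic frequencies; zero-point correction means adding, for each molecule, the energy that its harmonic vibrations keep at absolute zero.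

Taken in electronic energy, the reaction energy is -29.9 kcal/mol in the acetoxy member's case and -24.5 kcal/mol in the methoxy member's: the acetoxy member is lower in reaction energy by 5.4 kcal/mol.

In the zero-point-corrected energy the reaction energy of the acetoxy member is -26.0 kcal/mol and that of the methoxy member -21.3 kcal/mol; the acetoxy member's reaction energy is the lower of the two, by 4.7 kcal/mol.

The difference, the methoxy member's reaction energy less the acetoxy member's, is itself a reaction energy: that of a formal exchange, the methoxy member's reaction run forwards and the acetoxy member's run backwards.

The shifts from electronic energy to the zero-point-corrected energy are +3.9 kcal/mol (the acetoxy member) and +3.2 kcal/mol (the methoxy member); the difference between the two changes by 0.7 kcal/mol, from +5.4 kcal/mol to +4.7 kcal/mol.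

Within the class (32 counted pairs from 54 reactions), a pair's difference changes by a median of 0.2 kcal/mol, against 3.8 kcal/mol for a reaction energy alone, both as sizes; in eight pairs out of ten the change is 0.4 kcal/mol or less; for the 26 pairs that can be ranked in electronic energy, the ranking in the zero-point-corrected energy is the same in 26, reversed in none and too close to call in none; this pair is one of the pairs counted for the class.

Given a further pair from this class, take the difference as it stands in electronic energy and use that value in the zero-point-corrected energy: eight pairs out of ten stay within 0.4 kcal/mol; the lower member stays the lower in 26 of 26 pairs that can be ranked; a difference changes by 0.2 kcal/mol in the median, a reaction energy on its own shifts by 3.8 kcal/mol: at least twice as much; what is measured is the change of the kind of energy, not the error of the harmonic treatment.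

Carried over unchanged, this pair's difference would be off by 0.7 kcal/mol, outside the 0.4 kcal/mol allowed; and the acetoxy member keeps the lower reaction energy from electronic energy to the zero-point-corrected energy.

How often such an estimate holds was counted on some computed cases of the class; for further cases it may hold less often.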